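What has to happen to the bonds on the way from the left side to the right side of `C[SiH:3](C)[C:9](c1c(F)c(F)c(F)c(F)c1F)=[O:5]>>C[SiH:3](C)[O:5][C:9]c1c(F)c(F)c(F)c(F)c1F`?

Si3-O5 has to be made and Si3-C9 has to be broken. The step drawn here, read from left to right, is a 1,2-shift of silicon from carbon to oxygen in an acylsilane. On the left stands the acylsilane, a neutral molecule with a dimethylsilyl group on the carbonyl carbon C9. That silicon, Si3, carries one hydrogen beside its two methyl groups. C9 also bears a pentafluorophenyl ring, a six-membered carbon ring with a fluorine on each of its five free positions. O5 is the carbonyl oxygen, joined to C9 by a double bond, and on this side it has no bond to silicon.

On the right stands a neutral isomer of that molecule, a siloxycarbene. O5 now bridges Si3 and C9, and C9-O5 drops to a single bond. C9 has two bonds as drawn, one to O5 and one to the ring, and it carries neither a hydrogen nor a formal charge. Counting bonds as drawn, with the double bond as two, C9 has four on the left and two on the right. The same count gives Si3 four on each side and O5 two on each side. The left side holds one molecule and the right side holds one molecule, made of the same atoms.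

Energies, geometries and harmonic frequencies alike come from B3LYP-D3(BJ)/def2-SVP, gas phase; both reaction energies are differences between the reactant and the product, each at its lowest located minimum, product side less reactant side; in this class one molecule becomes another. This step has an electronic reaction energy of 30.0 kcal/mol; with zero-point energy it stands at 29.2 kcal/mol: a correction of -0.8 kcal/mol. Zero-point energy is what vibrations hold even at absolute zero; no molecule is gained or lost here, so the correction reflects stiffer or softer vibrations, not more or fewer of them. Whatever the class, over 14,077 computed steps in which one molecule becomes another, the largest with 26 non-hydrogen atoms, the median correction is 0.0 kcal/mol, four in five from -0.9 kcal/mol to +1.8 kcal/mol; a step of an unknown class can go by its electronic reaction energy alone, give or take 1.8 kcal/mol. In this class by itself 105 steps are counted: a median correction of -0.7 kcal/mol, with four in five from -0.9 kcal/mol to -0.3 kcal/mol; this step lies inside that range. The reaction energy with zero-point energy of a further step of this class is estimated by its electronic reaction energy less 0.7 kcal/mol, the margin being 0.4 kcal/mol (how far that range reaches from its median); a margin here is on the correction alone, not on the reaction energy's own accuracy. Worked on this step, the rule by the count of molecules keeps 30.0 kcal/mol; computed: 29.2 kcal/mol; 0.8 kcal/mol apart, inside the count's margin of 1.8 kcal/mol. By the class's median, 30.0 kcal/mol less 0.7 kcal/mol, the estimate for this step is 29.3 kcal/mol: a gap of 0.1 kcal/mol to the computed 29.2 kcal/mol, inside the class's margin of 0.4 kcal/mol; on this step the class's rule is the closer of the two.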